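How high is the barrier when an amide turns about its carbon-nitrogen bond? I look at the drawings. Here is compound P: `c1[c:1](ccc(c1)[C@@H](C(=O)NC)N)[C:2](=[O:5])[NH:7][c:3]1c([NH2:4])ccc(-c2cccs2)c1`. And here is compound Q: `O=S(=O)(N(C)C)NC(=O)c1cc([c:13]([NH:11][C:10](=[O:12])c2c(c3c([nH]c2=[O:8])c(NC)cc(c3)F)O)[cH:9]c1)CN1CCCCC1`. A neural network potential named OrbMol v2 produced both energies and geometries. I begin with the moving part. The step, each time, is a turn about the bond from carbon to nitrogen of an N-aryl amide. In compound P, the carbonyl carbon C2 holds O5 and reaches a benzene ring through C1, while N7 carries H7 and the ring carbon C3. In compound Q, the carbonyl carbon C10 holds O12, while N11 carries H11 and the ring carbon C13. Both axes join the same unit: a carbonyl carbon and a nitrogen with a hydrogen and an aryl ring.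

Now the neighbours. Beside C3 of compound P stands a ring carbon with an amino group, and H4 belongs to that group. C10 of compound Q sits on a fused ring system, between a carbon with a hydroxyl group and the ring carbonyl carbon that holds O8. Beside C13, a methylene group links a piperidine ring. The molecules differ in more than the groups next to the axis. Out at the edge, compound P carries a thiophene ring and a methylamide on a stereocentre. Compound Q carries a fluorine atom, a methylamino group, and a sulfonyl group joined to a dimethylamino group. The labels tell me what to watch: H4 and O5 in compound P, H11 and O8 in compound Q.

I follow compound P. C3 and H7 of compound P trade places: C3 is on the side of O5 at the start, H7 at the end. The group joined through C1-C2 of compound P turns as well, and a turn about N7-C3 of compound P comes with the motion. What happens to the axis? C2-N7 of compound P reads 1.44 Å in the transition structure, against 1.36 Å at the start and 1.38 Å at the end. And the amino hydrogen? At the start the distance H4···O5 of compound P is 2.0 Å, at the transition state 2.2 Å, at the end 4.1 Å. Now I turn to the numbers. Barriers count from the first minimum, as gas-phase electronic energy. I get a barrier of 14.0 kcal/mol for compound P. A single starting conformer stands behind each barrier. The end of compound P lies 1.2 kcal/mol above the start.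

I move on to compound Q. At the start C13 of compound Q stands on the side of O12, and at the end H11 does. The group joined through N11-C13 of compound Q turns as well. How do the angles run? At the transition state the dihedral angle O12-C10-N11-H11 of compound Q comes to 105°; it is about 175° at the start and about 5° at the end. The torsion angle O12-C10-N11-C13 of compound Q is about 0° at the start, -123° at the saddle point and about -155° at the end. At the transition state C13 and H11 of compound Q straddle the carbonyl plane and lean away from O12. What does the axis do? At the transition state C10-N11 of compound Q comes to 1.43 Å; it is 1.35 Å at the start and 1.35 Å at the end. C10-O12 of compound Q reads 1.22 Å at the saddle, against 1.24 Å at the start and 1.24 Å at the end. And the nitrogen? At the start the total of the bond angles around N11 of compound Q is 360°, at the saddle point about 340°, at the end 358°. And the ring on N11? The twist about N11-C13 (zero when flat) of compound Q reads about 35° at the saddle, against about 25° at the start and about 45° at the end. And the hydrogen I marked? H11···O8 of compound Q moves from 1.8 Å through 2.5 Å at the saddle to 3.8 Å. What does the passage cost? I read a 19.9 kcal/mol barrier for compound Q. I also note 9.6 kcal/mol for the reverse step of compound Q. The end of compound Q lies 10.3 kcal/mol above the start. The potential was fitted to ωB97M-V/def2-TZVPD. I keep the limits in view. Each molecule has one computed transition state here, and more may exist. I set the numbers side by side. Compound P passes over a barrier 5.9 kcal/mol lower than that of compound Q.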